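The forecaster could see the drawn structures, the bonds that change, the level and the medium, and it could see no number of the calculation. The reaction as drawn is `C[C:6](C)=[O+:9][O-:2].Fc1c(F)c(F)c(C[OH:8])c(F)c1F>>C[C:6](C)([O:9][OH:2])[O:8]Cc1c(F)c(F)c(F)c(F)c1F`. As drawn, from left to right, this step is a gas-phase addition of the O-H bond of a single water or alcohol molecule across a carbonyl oxide. Partner A is `C[C:6](C)=[O+:9][O-:2]`, which bears O2, C6 and O9, and partner B is `[OH:8]Cc1c(F)c(F)c(F)c(F)c1F`, which bears H8 and O8. In partner A, C6 is joined to two methyl groups and to O9, and O9 is joined to the terminal oxygen O2. O9 carries the formal positive charge and O2 the formal negative charge. In partner B the hydroxyl oxygen O8 stands on a methylene carbon, and this carbon is joined to a six-membered ring bearing five fluorine atoms. Two bonds form in the step, C6-O8 and O2-H8, and one breaks, O8-H8. C6-O9 drops to a single bond in the same step. In the product C6 bears both O8 and O9, and O9 is joined to O2, which now bears the former H8.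

The forecaster reasoned that O8 would attack the electrophilic carbon C6 while H8 would move to the negatively polarized O2. It reasoned that the two methyl groups would donate electron density to C6 and would shield it, and that this would raise the barrier. The forecaster thought that the fluorinated ring would make O8 a weaker nucleophile. It thought that the same ring would make H8 more acidic, and that this acidity would partly compensate for the poorer nucleophilicity. The forecaster judged that an addition of this kind should be strongly exothermic. It expected a reactant-like transition state and a barrier with no strong driving toward a high value. The new carbon-oxygen bond should still be long at the saddle point. O8-H8 should be stretched only slightly from its equilibrium, with H8 still mostly on O8. Both features should mark an early transition state.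

Now the calculation. Energies are given in electronic energy at PBE0-D3(BJ)/def2-TZVP//B3LYP-D3(BJ)/def2-SVP in the gas phase, unless something else is named, and a barrier is counted from the separated molecules. For the step as a whole the calculation gives a reaction energy in electronic energy between the separate, relaxed molecules of the two sides at PBE0-D3(BJ)/def2-TZVP//B3LYP-D3(BJ)/def2-SVP in the gas phase that comes to -39.0 kcal/mol. The climb to the saddle point appears as a barrier in electronic energy above the complex of the two partners at PBE0-D3(BJ)/def2-TZVP//B3LYP-D3(BJ)/def2-SVP in the gas phase that comes to 12.9 kcal/mol. The same saddle point has a barrier in electronic energy above the separated molecules at PBE0-D3(BJ)/def2-TZVP//B3LYP-D3(BJ)/def2-SVP in the gas phase that comes to -1.9 kcal/mol. The blind forecast of 6.0 kcal/mol for the barrier in electronic energy above the separated molecules at PBE0-D3(BJ)/def2-TZVP//B3LYP-D3(BJ)/def2-SVP in the gas phase lies 7.9 kcal/mol over the calculated value. Next comes the cost of shape. The electronic distortion energy of partner B at B3LYP-D3(BJ)/def2-SVP in the gas phase, 12.8 kcal/mol, is smaller than that of partner A, 17.8 kcal/mol. Set against this cost stands an electronic interaction energy of -40.1 kcal/mol between the two distorted partners at the transition state at B3LYP-D3(BJ)/def2-SVP in the gas phase.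

Turning to geometry, the path ends with a C6-O8 distance of 1.42 Å at the product end of the path, and the saddle point has a C6-O8 distance of 2.06 Å at the transition state. The forecast of 1.95 Å for C6-O8 is 0.11 Å shorter than the calculated value and counts as a hit. The bond that H8 leaves starts the path with an O8-H8 distance of 0.99 Å at the reactant end of the path and stands at the saddle point with an O8-H8 distance of 1.12 Å at the transition state. The forecast of 1.08 Å for O8-H8 is 0.04 Å shorter than the calculated value and counts as a hit. In the optimised structure O2 holds the former H8 with an O2-H8 distance of 1.36 Å, and the product has an O2-H8 distance of 0.98 Å at the product end of the path. O8-H8 at the transition state, 1.12 Å, is shorter than O2-H8, 1.36 Å. The motion across the saddle point is the next matter. The optimised structure has a single imaginary frequency of 595i cm-1. O2-H8 makes up 61% of the stretching of the three forming and breaking bonds in the imaginary mode; O8-H8 makes up 32% of the stretching of the three forming and breaking bonds in the imaginary mode; C6-O8 makes up 7% of the stretching of the three forming and breaking bonds in the imaginary mode.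

The bond orders are of Wiberg's kind, in the IAO basis and the charges are IAO charges, at B3LYP-D3(BJ)/def2-SVP. The next question is how far each bond has come. At the saddle point the three bonds show a bond order of 0.30 for C6-O8 at the transition state, a bond order of 0.34 for O2-H8 and a bond order of 0.55 for O8-H8. The bond between C6 and O9 shows a bond order of 1.34 for C6-O9. The bond order of C6-O8 at the transition state, 0.30, and that of O2-H8, 0.34, are about the same. On the atoms, O8 carries -0.56 e on O8 at the reactant end of the path and then -0.50 e on O8 at the transition state. The carbon under attack carries 0.36 e on C6 at the reactant end of the path and then 0.41 e on C6 at the transition state. The two molecules show a net charge of 0.00 e on partner A at the transition state and a net charge of 0.00 e on partner B at the transition state. In terms of progress, C6-O8 has made 31% of its change in bond order at the transition state; O2-H8 has made 29% of its change in bond order; O8-H8 has made 26% of its change in bond order. At the transition state, O2-H8 and O8-H8 are about equally far along. Along the path the bonds change in one stage, and along the path O2-H8 and O8-H8 change together. The three forming and breaking bonds have made 29% of their change in bond order on average at the transition state. The blind forecast that the transition state would be early holds: the transition state is early.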